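I begin with the drawing. `[Ni:2]([Br:1])(<-[P:6](C)(C)C)[C@H:5]([CH2:4]c1oc(cc1)/C=C1\C(=O)Nc2c1cccc2)C(=O)OC>>[NiH:2]<-1([Br:1])(<-[CH:4](=[CH:5]1C(OC)=O)c1oc(cc1)/C=C1/c2ccccc2NC1=O)<-[P:6](C)(C)C`. I walk it from the far end. A benzene ring is fused to a five-membered lactam ring. The lactam carbon beside the carbonyl carries a double bond to a methine carbon, and that methine sits on a furan ring. The furan oxygen lies between the carbon holding the methine and the carbon holding C4. C4 is bonded to C5. C5 carries a methyl ester and is bonded to Ni2. Here I reach the metal.

What sits on it? The ligands on Ni2 at the start include trimethylphosphine and bromide. Geometries and energies stem from OrbMol v2, a neural network potential. I check how to read the marks. Arrows in the drawing mark ligand atoms that lend electrons to the metal, and arrows from neighbouring carbons stand for one side-on hold. Which atoms move? As drawn, the step is a beta-hydride elimination at nickel. In the drawing Ni2-H4 forms, and C4-H4 breaks; C4 joins Ni2 as part of the bound alkene. How far along is H4 before the step begins? Though it is not drawn, at the start H4 and C4 are already held by Ni2, an agostic contact. Which groups lie opposite each other on Ni2? On Ni2, C5 lies opposite P6 at the start and the former H4 opposite Br1 at the end; forms with the ligands rearranged were not computed. How do the groups on the alkene end up? The bound alkene ends with its two groups on opposite sides of the double bond.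

Now I read the shape, and I follow H4 first. At the outset C4-H4 measures 1.20 Å. At the outset Ni2-C4 is 2.11 Å. At the outset Ni2-H4 is 1.64 Å, at the top 1.44 Å, at the finish 1.43 Å. No length is given for C4-H4 at the transition state, where the method is less sure. Then I turn to the carbon backbone. At the outset Ni2-C5 is 1.91 Å, at the top 2.02 Å. C5-C4 goes from 1.48 Å at the outset to 1.40 Å at the top and to 1.37 Å at the finish. Next come the ligands that stay on the metal. Ni2-P6 is 2.17 Å at the top, against 2.23 Å at the outset and 2.13 Å at the finish. At the top Ni2-Br1 reads 2.33 Å; it is 2.28 Å at the outset and 2.37 Å at the finish. At the top the angle C5-Ni2-Br1 comes to 96°; it is 99° at the outset and 95° at the finish.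

Last, I turn to the energies. OrbMol v2 was fitted to ωB97M-V/def2-TZVPD; a small network trained at that level on like steps corrected the electronic energies. Which spin state do I take? The complex was taken as a singlet throughout. The zero is the first minimum, in gas-phase electronic energy. I find a saddle point 6.3 kcal/mol above the start. The path was traced from a single starting conformer. The end lies 3.1 kcal/mol above the start. Zero-point energy is not part of the electronic energies, and a hydrogen moves in this step.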